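`CO[B:4](OC)[CH2:6]/[CH:9]=[CH:3]/[N+](=O)[O-]`

B4-C3 has to be made and B4-C6 has to be broken in this reaction: `CO[B:4](OC)[CH2:6]/[CH:9]=[CH:3]/[N+](=O)[O-]>>CO[B:4](OC)[C@@H:3]([N+](=O)[O-])[CH:9]=[CH2:6]`. The step drawn here, read from left to right, is a 1,3-borotropic shift of an allylboron compound. On the left stands `CO[B:4]([CH2:6]/[CH:9]=[CH:3]/[N+](=O)[O-])OC`, an open chain of three carbons with boron at one end and a nitro group at the other. B4 has three bonds: two to the oxygens of its methoxy groups and one to C6, a methylene carbon with two hydrogens. C6 is joined by a single bond to C9, and C9 by a double bond to C3. C9 and C3 carry one hydrogen each, C3 also bears the nitro group, and the double bond is drawn trans. On the right stands `[CH2:6]=[CH:9][C@@H:3]([B:4](OC)OC)[N+](=O)[O-]`, an isomer of the first molecule. Here B4 is bonded to C3, and C6 has lost its bond to boron. C9-C3 drops to a single bond, and C6-C9 rises to a double bond. C6 is now the methylene end of a terminal vinyl group. C3 has four different partners, namely B4, the nitrogen of the nitro group, C9 and one hydrogen, and it is drawn as a stereocentre with a defined configuration. The energies are electronic, in the gas phase; one set of geometries, optimised at B3LYP-D3(BJ)/def2-SVP, serves both levels; reaction energies are differences between the reactant and the product, each at its lowest located minimum. This step's reaction energy reads 3.0 kcal/mol at B3LYP/def2-SVP and 2.1 kcal/mol at B3LYP-D3(BJ)/def2-SVP: the reaction energy shifts by -0.9 kcal/mol. For this class (211 counted steps), the median shift is -1.9 kcal/mol, with eight of ten between -2.9 kcal/mol and -0.8 kcal/mol; this step, one of those counted, lies inside that span. For a further step in this class, the estimate of the reaction energy at B3LYP-D3(BJ)/def2-SVP is the value at B3LYP/def2-SVP less 1.9 kcal/mol, allowing 1.1 kcal/mol (how far that span reaches from its median); the margin is on the shift between the two levels alone, not on how accurate either level is. Worked on this step, 3.0 kcal/mol less 1.9 kcal/mol makes 1.1 kcal/mol; the calculation at B3LYP-D3(BJ)/def2-SVP has 2.1 kcal/mol, 1.0 kcal/mol away, inside the margin.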